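`CS[C:7]1=[CH:11][C@:9]2(c3ccccc3)[CH:6]=[CH:10][C@H:4]1[C:5](=O)[O:1]2>>O=[C:5]=[O:1].CS[c:7]1[cH:4][cH:10][cH:6][c:9](-c2ccccc2)[cH:11]1`

`O=[C:5]1[C@H:4]2[CH:10]=[CH:6][C@@:9](c3ccccc3)([O:1]1)[CH:11]=[C:7]2CO>>O=[C:5]=[O:1].OC[c:7]1[cH:4][cH:10][cH:6][c:9](-c2ccccc2)[cH:11]1`

As drawn, from left to right, either reaction is a retro-Diels-Alder loss of carbon dioxide from the bicyclic adduct of a 2-pyrone and an alkyne.

The single change between the two structures stands on C7: the methylthio member has a sulfur there that carries a methyl group, and the hydroxymethyl member has a methylene carbon that carries a hydroxyl group. Everything else is common to both. Each starting material is a bicycle with C4 and C9 as its bridgeheads. Three bridges join them: C7 and C11, with a double bond between them; C10 and C6, also joined by a double bond; and C5 and O1, where C5 is a carbonyl carbon and O1 the ring oxygen, an ester linkage built into the bicycle. C4 carries a hydrogen and C9 carries a phenyl group.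

In both reactions the bonds that break are C4-C5 and C9-O1, and the drawing shows no new bond between atoms that were apart. The C5 and O1 bridge leaves with its carbonyl oxygen as carbon dioxide. C7 neither gains nor loses a bonded neighbour, so the changed group sits on an atom next to C4, the bridgehead that loses its bond to C5. C11 separates C7 from C9, the bridgehead that loses its bond to O1. The ring atoms C4, C10, C6, C9, C11 and C7 end up in a benzene ring, with the phenyl group on C9 and the changed group on C7.

For either member a barrier is the height above the reactant at its lowest located minimum; both levels use one set of geometries, optimised at B3LYP-D3(BJ)/def2-SVP; all barriers here are electronic energies in the gas phase; at 1.0 kcal/mol or less a gap counts as too close to call.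

At B3LYP-D3(BJ)/def2-SVP the barrier is 9.4 kcal/mol for the methylthio member and 10.2 kcal/mol for the hydroxymethyl member; at 0.8 kcal/mol apart the two are too close to call.

The barriers at B3LYP-D3(BJ)/def2-TZVP are 8.0 kcal/mol for the methylthio member and 9.3 kcal/mol for the hydroxymethyl member, a gap of 1.3 kcal/mol with the methylthio member as the lower.

The methylthio member's barrier moves by -1.4 kcal/mol from B3LYP-D3(BJ)/def2-SVP to B3LYP-D3(BJ)/def2-TZVP, the hydroxymethyl member's by -0.9 kcal/mol; taken as the hydroxymethyl member's barrier less the methylthio member's, the gap is +0.8 kcal/mol at B3LYP-D3(BJ)/def2-SVP and +1.3 kcal/mol at B3LYP-D3(BJ)/def2-TZVP, a move of 0.5 kcal/mol.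

For the 329 pairs counted in this class, which 247 reactions make up, barriers move by 1.6 kcal/mol in the median, gaps by 0.2 kcal/mol, each taken without its sign; in eight of ten pairs the gap moves by 0.3 kcal/mol at most; of the 129 pairs with a called gap at B3LYP-D3(BJ)/def2-SVP the order is the same at B3LYP-D3(BJ)/def2-TZVP for 111, the other way round for none and too close to call for 18; this pair is among those counted.

For a further pair of this class, the gap at B3LYP-D3(BJ)/def2-TZVP is usually found within 0.3 kcal/mol of the gap at B3LYP-D3(BJ)/def2-SVP; against a gap's 0.2 kcal/mol, a barrier's own median move is 1.6 kcal/mol: twice as much or more; these numbers leave aside how near either level comes to the truth.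

This pair's gap moves by 0.5 kcal/mol, beyond the allowance of 0.3 kcal/mol; too close to call at B3LYP-D3(BJ)/def2-SVP, the pair's order is called at B3LYP-D3(BJ)/def2-TZVP: the methylthio member has the lower barrier.

How often such an estimate holds was counted on some computed cases of the class; for further cases it may hold less often.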